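In `COc1cccc([S@@:2](=[O:5])[S:7][CH3:1])c1>>COc1cccc([S:2][OH:5])c1.[S:7]=[CH2:1]`, S2 carries O5, S7 and a phenyl ring with a methoxy group meta to S2, and S7 carries the methyl carbon C1, with H1 among its three hydrogens. As drawn, from left to right, this step is a syn elimination of a thiosulfinate over five centres, giving a thiocarbonyl compound and a sulfenic acid.

What stands on each side? The left side is one molecule, the thiosulfinate `COc1cccc([S@@:2](=[O:5])[S:7][CH3:1])c1`. The right side has two: the sulfenic acid `COc1cccc([S:2][OH:5])c1`, with its ring on S2 and the hydroxyl group made of O5 and the former H1, and thioformaldehyde `[CH2:1]=[S:7]`, made of C1, S7 and two hydrogens.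

Which bonds are new and which are gone? H1-O5 is the new bond. C1-H1 and S2-S7 are gone, and H1 passes from C1 to O5. C1-S7 rises to a double bond. The sulfur-oxygen bond is drawn double in the thiosulfinate and single in the sulfenic acid.

How do the reacting atoms lie along the chain? The five centres are O5, S2, S7, C1 and H1, in that order in the reactant. What marks S2 as drawn? It has a defined configuration in the thiosulfinate and none in the sulfenic acid, where its two partners are the ring and O5.

A reaction energy is the difference between the separate, relaxed molecules of the two sides; the comparison is of electronic energies in the gas phase; the two levels differ in how the energy is computed, not in the structures: the geometries are those of B3LYP-D3(BJ)/def2-SVP. The reaction energy of this step is 14.4 kcal/mol at B3LYP/def2-SVP, 21.4 kcal/mol at B3LYP-D3(BJ)/def2-SVP; the shift is +7.0 kcal/mol. In this class, with 83 steps counted, the median shift is +7.3 kcal/mol and eight of ten fall between +6.1 kcal/mol and +8.6 kcal/mol; this step, one of those counted, lies inside that span. For a further step in this class, the estimate of the reaction energy at B3LYP-D3(BJ)/def2-SVP is the value at B3LYP/def2-SVP plus 7.3 kcal/mol; 1.3 kcal/mol is the margin, as far as that span reaches from the median; it is the shift's spread that the margin measures: how near either level comes to the true value is another matter. For this step the rule yields 14.4 kcal/mol plus 7.3 kcal/mol, that is 21.7 kcal/mol; the value computed at B3LYP-D3(BJ)/def2-SVP is 21.4 kcal/mol, 0.3 kcal/mol away, inside the margin.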